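Two furans stand side by side here, `CO[c:4]1o[cH:6][cH:7][cH:5]1` and `Br[c:4]1o[cH:6][cH:7][cH:5]1`, each meeting the aldehyde `FC(F)C[CH:3]=[O:2]`. Both carry their group on C4, a ring carbon next to the ring oxygen: methoxy in one member, bromo in the other. C4 is a reacting atom, and the group sits directly on it. C6, on the far side of the ring oxygen, carries a hydrogen. C3, the carbonyl carbon, carries a hydrogen and the difluoroethyl chain.

What has to happen? The reaction as drawn, here for the methoxy member, is `CO[c:4]1o[cH:6][cH:7][cH:5]1.FC(F)C[CH:3]=[O:2]>>CO[C@:4]12O[C@H:6]([CH:7]=[CH:5]1)[C@H:3](CC(F)F)[O:2]2`. C6-C3 forms and C4-O2 forms, giving a bridged ring system. C3-O2 drops to a single bond, C7-C5 rises to a double bond, and C6-C7 and C5-C4 drop to single bonds.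

What would the change of group do to the barrier? From the structures one would expect the furan to supply electrons and the aldehyde to accept them. The forecaster reasoned that the methoxy group would push electron density into the ring and make C6 more nucleophilic. It thought that bromine would pull electrons away inductively and make the furan less nucleophilic at C6. The forecaster concluded that the methoxy member should have the lower barrier, and that this electronic contrast should decide the gap between the two.

Here the level is ωB97M-V/def2-TZVP//B3LYP-D3(BJ)/def2-SVP in the gas phase, energies are told in electronic energy and a barrier is measured from the separated molecules, save where something else is named. The members are compared by their endo transition states, and the exo ones are left out. On the order of the two barriers: the blind forecast that the methoxy member would have the lower barrier holds: the barrier in electronic energy above the separated molecules at ωB97M-V/def2-TZVP//B3LYP-D3(BJ)/def2-SVP in the gas phase for the bromo member, 24.0 kcal/mol, is higher than that for the methoxy member, 12.7 kcal/mol. The blind forecast of 5.0 kcal/mol for the gap by which the methoxy member would lie below the other, both barriers taken in electronic energy above the separated molecules at ωB97M-V/def2-TZVP//B3LYP-D3(BJ)/def2-SVP in the gas phase, came out 6.3 kcal/mol too small. As a plain difference, the barrier in electronic energy above the separated molecules at ωB97M-V/def2-TZVP//B3LYP-D3(BJ)/def2-SVP in the gas phase of the bromo member lies 11.3 kcal/mol above that of the methoxy member.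

What do the two transition states look like? The group stands on C4. The bonds to ask about are C4-O2 and then C6-C3. Charges are IAO charges and bond orders are Wiberg bond orders in the IAO basis, at B3LYP-D3(BJ)/def2-SVP. In the computed saddle points, at the transition state of the methoxy member, C6-C3 is further along than C4-O2, and at the transition state of the bromo member, C6-C3 is further along than C4-O2.

How far have the two new bonds come, and how evenly? The mean share of their change in bond order that the two forming bonds have made at the transition state of the methoxy member, 46%, is smaller than that at the transition state of the bromo member, 52%, and the synchronicity at the transition state of the methoxy member, 0.57, is smaller than that at the transition state of the bromo member, 0.71. As for the place on the path, the transition state is central in both members.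

Where does the step end? In the calculation, the reaction energy in electronic energy between the separate, relaxed molecules of the two sides at ωB97M-V/def2-TZVP//B3LYP-D3(BJ)/def2-SVP in the gas phase for the methoxy member, -8.2 kcal/mol, is lower than that for the bromo member, -2.1 kcal/mol.

What of the energies from the geometry optimisations themselves? The barrier in electronic energy above the separated molecules at B3LYP-D3(BJ)/def2-SVP in the gas phase for the methoxy member, 10.4 kcal/mol, is lower than that for the bromo member, 21.4 kcal/mol.

Now the atoms of the two new bonds. At the carbon-carbon bond, the two members are about the same in the charge on C6 and the charge on C3, all at the transition state. On C4, the carrier of the varied group, the charge on C4 at the transition state of the methoxy member, 0.49 e, is more positive than that at the transition state of the bromo member, 0.22 e. On O2, its partner in the new bond, the charge on O2 at the transition state of the bromo member, -0.51 e, is more positive than that at the transition state of the methoxy member, -0.57 e.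

Does the charge on O2 go along with the barrier here?

In this pair the lower barrier in electronic energy above the separated molecules at ωB97M-V/def2-TZVP//B3LYP-D3(BJ)/def2-SVP in the gas phase goes with the more negative charge on O2 at the transition state.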